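On seeing the two structures, the forecaster thought at once that each molecule should have two unlike ends. Here is the step, labels and all: `C/[N:5]=[N+:2](\C)[N-:9]C(=O)C(F)(F)F.COC[CH:4]=[CH2:1]>>COC[C@@H:4]1[N:9](C(=O)C(F)(F)F)[N:2](C)[N:5](C)[CH2:1]1`. The step drawn here, read from left to right, is a 1,3-dipolar cycloaddition of an azimine to an alkene. Partner A is `C/[N:5]=[N+:2](\C)[N-:9]C(=O)C(F)(F)F`, which bears N2, N5 and N9, and partner B is `[CH2:1]=[CH:4]COC`, which bears C1 and C4.

Read the drawing with me before anything else. Which bonds must form? N5 joins C1 and N9 joins C4, so two new bonds close a five-membered ring of three nitrogens and two carbons. What sits on those atoms? N5 and N2 each carry a methyl group, N9 carries the trifluoroacetyl group, C1 is a bare methylene end, and C4 bears the methoxymethyl group.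

Now follow the forecaster's argument, as you could at your own desk. The forecaster reasoned that the trifluoroacetyl group should pull electron density out of N9 and make that end a weaker nucleophile. It expected N5 to be the more nucleophilic end and to pair with the bare C1. N9 would then approach the substituted C4. The forecaster expected N5-C1 to be shorter than N9-C4 at the transition state. What about the height of the climb? The forecaster argued that delocalization into the acyl group should stabilize the dipole and raise the barrier somewhat. It assumed that the ether group on the alkene would be a spectator. It inferred its barrier from that pairing of an unactivated alkene with a stabilized dipole. And where on the path? The forecaster pictured the transition state midway between reactants and product.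

Now open the calculation. The path runs in one stage. Its transition state has the exo shape. How long is the bond at the methylene end as the system passes the saddle point? The optimised structure has N5-C1 at 2.01 Å at the transition state; the forecast of 2.12 Å for N5-C1 came out 0.11 Å too long, which counts as a hit. Across the forming ring the computed structure shows N9-C4 at 2.24 Å. The forecast of 2.38 Å for N9-C4 came out 0.14 Å too long, which counts as a hit. Compare the finished ring, with N5-C1 at 1.45 Å at the product end of the path and N9-C4 at 1.49 Å.

How far has the bonding changed by the saddle point? By bond order is meant the Wiberg bond order in the IAO basis, by charge the IAO charge, at B3LYP-D3(BJ)/def2-SVP. At that point you find a bond order of 0.46 for N5-C1 at the transition state and a bond order of 0.30 for N9-C4. The bonds of the dipole and the alkene belong in the same view, with a bond order of 1.31 for N5-N2 and a bond order of 1.45 for C1-C4. N5-C1 stands at 46% of its change in bond order, and N9-C4 stands at 32% of its change in bond order. The two forming bonds have made 39% of their change in bond order on average. Position on the path next: the blind forecast that the transition state would be central does not hold: the saddle point is early.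

Which way has electron charge travelled by this point? Begin on the alkene carbons, where the calculation has -0.33 e on C1 at the reactant end of the path and -0.12 e on C4. The saddle point shows -0.27 e on C1 at the transition state and -0.08 e on C4. Over the whole molecules, partner B has given up 0.14 e of charge at the transition state, and partner A has taken up 0.14 e of charge at the transition state.

Now the price of reaching that geometry. The level is ωB97M-V/def2-TZVP//B3LYP-D3(BJ)/def2-SVP in the gas phase and the energies are given in electronic energy, unless something else is named; a barrier is counted from the complex of the two partners. What does it cost to bend the two molecules into their saddle-point shapes? The electronic distortion energy of partner A at B3LYP-D3(BJ)/def2-SVP in the gas phase, 10.9 kcal/mol, is larger than that of partner B, 9.5 kcal/mol. Against that cost stands an electronic interaction energy of -18.7 kcal/mol between the two distorted partners at the transition state at B3LYP-D3(BJ)/def2-SVP in the gas phase. Where does the path end? It ends with a reaction energy of -31.5 kcal/mol in electronic energy between the minima at the two ends of the path at ωB97M-V/def2-TZVP//B3LYP-D3(BJ)/def2-SVP in the gas phase. And how high is the climb itself? The calculation arrives at a barrier in electronic energy above the complex of the two partners at ωB97M-V/def2-TZVP//B3LYP-D3(BJ)/def2-SVP in the gas phase that comes to 18.3 kcal/mol. The blind forecast of 17.5 kcal/mol for the barrier in electronic energy above the complex of the two partners at ωB97M-V/def2-TZVP//B3LYP-D3(BJ)/def2-SVP in the gas phase came out 0.8 kcal/mol too low, which counts as a hit.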